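`CC(C)(C)[N+:4](=[CH2:6])[O-:2].O=C[CH:8]=[CH2:3]>>CC(C)(C)[N:4]1[CH2:6][C@@H:8](C=O)[CH2:3][O:2]1`

`c1ccc([N+:4](=[CH2:6])[O-:2])cc1.O=C[CH:8]=[CH2:3]>>O=C[C@@H:8]1[CH2:6][N:4](c2ccccc2)[O:2][CH2:3]1`

One class holds both reactions shown: taken from left to right as drawn, either one is a 1,3-dipolar cycloaddition of a nitrone to an alkene.

One group is exchanged between the two reactions: the tert-butyl member carries a tert-butyl group on N4 where the phenyl member carries a phenyl group. In each member the left-hand side holds two separate molecules. One is the nitrone, in which N4 bears a formal positive charge and is double-bonded to the methylene carbon C6 and singly bonded to O2, which bears a formal negative charge. The other is the alkene with the double bond C8-C3, with a formyl group on C8 and C3 as its methylene end. The right-hand side holds one neutral molecule with a ring of five atoms: N4, C6, C8, C3 and O2. Two bonds stand there that the left-hand side lacks: C6-C8 forms and O2-C3 forms. Gone are the two double bonds: C6-N4 drops to a single bond, and so does C8-C3. The formal charges on N4 and O2 are gone as well, and C8 is a stereocentre on the right-hand side. The changed group sits directly on N4, an atom whose bonds change, on the left-hand side and on the right-hand side alike, where N4 is a ring atom next to C6 and O2.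

The four numbers rest on the structures optimised at B3LYP-D3(BJ)/def2-SVP, on which the harmonic frequencies are computed at the same level; the level B3LYP-D3(BJ)/def2-SVP and the gas phase are common to the four reaction energies; either member's reaction energy is a difference between the separate, relaxed molecules of the two sides: right-hand side less left-hand side; a difference of 1.0 kcal/mol or less is too close to call; above that, the lower reaction energy is the more negative or less positive one; free energy is meant at 298.15 K, with each molecule as an ideal gas at 1 atm; both reactions join two molecules into one; the entropy lost with the free motion of two molecules enters only the free energy, with a plus sign.

The tert-butyl member has a reaction energy of -26.5 kcal/mol in electronic energy, the phenyl member one of -32.6 kcal/mol; the difference comes to 6.1 kcal/mol, and the lower value belongs to the phenyl member.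

Taken in free energy, the reaction energy is -9.9 kcal/mol in the tert-butyl member's case and -15.7 kcal/mol in the phenyl member's; the phenyl member's reaction energy is the lower of the two, by 5.8 kcal/mol.

On paper, the phenyl member's reaction forwards and the tert-butyl member's backwards add up to an exchange, whose energy is the phenyl member's reaction energy less the tert-butyl member's.

The shifts from electronic energy to free energy are +16.6 kcal/mol (the tert-butyl member) and +16.9 kcal/mol (the phenyl member); with its sign, the difference is -6.1 kcal/mol before and -5.8 kcal/mol after the change, 0.3 kcal/mol apart.

For 542 counted pairs from 654 reactions of the class, one reaction energy shifts by 17.4 kcal/mol and a pair's difference by 0.5 kcal/mol (median sizes); in eight pairs out of ten the difference changes by 1.0 kcal/mol at most; a lower member is named in electronic energy in 389 pairs; in free energy that member stays lower in 361, gives way in none, and the call is too close in 28; the pairs counted for the class include this pair.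

Looking ahead to the next pair of this class, carry the difference in electronic energy over unchanged; eight times out of ten the difference in free energy lies within 1.0 kcal/mol of that; the lower member stays the lower in 361 of 389 pairs that can be ranked; one reaction energy alone shifts by 17.4 kcal/mol in the median, at least double the 0.5 kcal/mol of a difference; the counts compare one setting with the other and give no verdict on the harmonic treatment.

This pair's own difference changes by 0.3 kcal/mol between the two settings, within the rule's 1.0 kcal/mol; the phenyl member stays the lower member, in electronic energy and in free energy.

How often such an estimate holds was counted on some computed cases of the class; for further cases it may hold less often.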